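`[CH2:4]=[N+:1]=[N-:3].COC(=O)[C:6](OC(C)=O)=[CH2:9]`

C4-C9 and N3-C6 are the two bonds that have to be made in `[CH2:4]=[N+:1]=[N-:3].COC(=O)[C:6](OC(C)=O)=[CH2:9]>>COC(=O)[C@:6]1(OC(C)=O)[N:3]=[N:1][CH2:4][CH2:9]1`. No bond has to be broken outright. C4-N1 drops to a single bond and C9-C6 drops to a single bond, while N1-N3 is drawn double on both sides of the arrow.

Take the reactants one at a time. One is diazomethane, `[CH2:4]=[N+:1]=[N-:3]`: C4 is its carbon with two hydrogens, N1 is the middle nitrogen with a formal plus charge, and N3 is the end nitrogen with a formal minus charge. The other reactant is the acrylate `[CH2:9]=[C:6](OC(C)=O)C(=O)OC`. C9 is the methylene end of its carbon-carbon double bond, and C6, the other end, carries both the methyl ester group and the acetoxy group. Those two groups come through with their own bonds as drawn.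

Now pair up the ends. Carbon goes to carbon, C4 to C9, and nitrogen goes to carbon, N3 to C6. That puts the end nitrogen on the carbon holding both groups and makes the two methylene carbons neighbours. Walk round the product `COC(=O)[C@@:6]1(OC(C)=O)[CH2:9][CH2:4][N:1]=[N:3]1` and you meet C6, N3, N1, C4, C9 and then C6 again: a five-membered ring with the two nitrogens side by side, joined by a double bond. The formal charges are gone from the drawing. C6 is now a ring carbon with four different things on it, namely the ester group, the acetoxy group, N3 and C9, and the product is drawn with one configuration there.

All of this belongs to the same step, with one saddle point between the complex of the two reactants and the ring. At that saddle point the reacting atoms C4, N1, N3, C6 and C9 form a ring of five atoms, and the carbonyl group of the methyl ester lies s-cis to the reacting C9-C6 double bond. How high is that pass?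

No structure was relaxed in a solvent: each number there rests on single points at the gas-phase geometries and is set against the gas phase; energies are electronic, at B3LYP-D3(BJ)/def2-SVP, the barrier counted from the complex of the two partners; 0.5 kcal/mol or less counts as about the same. The calculation finds a barrier of 12.2 kcal/mol in the gas phase. In the conductor-like model acetonitrile lowers the barrier by 1.4 kcal/mol and toluene lowers it by 0.7 kcal/mol. In SMD acetonitrile lowers the barrier by 1.5 kcal/mol and toluene lowers it by 0.9 kcal/mol. The conductor-like model and SMD lie within 0.5 kcal/mol of each other in the barrier, for each solvent. Charges are IAO charges. The labelled atoms are C4, N1 and N3 of diazomethane and C6 and C9 of the acrylate: C4-C9 and N3-C6 form at them, C4-N1 and C9-C6 drop to single bonds, and N1-N3 is drawn double on both sides. The labelled atoms bear 0.39 e less charge, whatever its sign, at the transition state than at the reactant end of the path. Take 100 steps computed alike whose labelled atoms bear over 0.10 e less charge, signs aside, at the transition state: acetonitrile in the conductor-like model lowers the barrier in 31 of them, leaves it about the same in 35 and raises it in 34; this step is among the 31 with the lower barrier; in SMD acetonitrile lowers this step's barrier.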